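`O=C(C(F)(F)F)[C:9]#[N+:2][S-:4].FC(F)(F)Oc1ccc([C:5]#[N:1])cc1`

Which bonds does the step below make and lose, and what correction applies to its reaction energy?

A trifluoroacetyl group stands on C9 and a phenyl ring with a trifluoromethoxy group para to C5 stands on C5, as the drawn reaction has it: `O=C(C(F)(F)F)[C:9]#[N+:2][S-:4].FC(F)(F)Oc1ccc([C:5]#[N:1])cc1>>O=C(C(F)(F)F)[c:9]1[n:2][s:4][c:5](-c2ccc(OC(F)(F)F)cc2)[n:1]1`.

The step drawn here, read from left to right, is a 1,3-dipolar cycloaddition of a nitrile sulfide to a cyano group.

In the first reactant, the nitrile sulfide, C9, N2 and S4 form an open chain. C9 and N2 are joined by a triple bond, N2 carries a formal positive charge and the terminal S4 carries a formal negative charge. The second reactant is an aryl nitrile, and in its cyano group C5 is triply bonded to the terminal N1. The product is a single neutral molecule built on a five-membered ring of C9, N2, S4, C5 and N1, with three ring atoms from the nitrile sulfide and two from the cyano group. Two bonds are new on the product side: C9-N1 forms between the carbon end of the nitrile sulfide and the nitrogen of the cyano group, and S4-C5 forms between the sulfur end and the cyano carbon. C9 and C5 each start with two neighbours and end with three, while S4 and N1 each start with one and end with two. The product has no formal charge on N2 or S4. The triple bond of the nitrile sulfide and the triple bond of the cyano group each stand in the product as a ring bond.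

The two reaction energies told here are taken between the separate, relaxed molecules of the two sides, as the product side's energy less the reactant side's; in this class two molecules become one; the geometries, the harmonic frequencies and the energies all come from one level, B3LYP-D3(BJ)/def2-SVP in the gas phase; 298.15 K, every species an ideal gas at 1 atm. The electronic reaction energy of this step, -55.1 kcal/mol, becomes -36.8 kcal/mol in free energy: the correction amounts to +18.3 kcal/mol. Two molecules end as one, so free motion has turned into vibration: the entropy term alone comes to +16.0 kcal/mol; beside the entropy term stands +2.3 kcal/mol of zero-point energy and thermal enthalpy. Over all 22,021 computed steps in which two molecules become one, whatever their class, none larger than 28 non-hydrogen atoms, the median of the corrections is +18.1 kcal/mol and four in five fall between +16.1 kcal/mol and +19.7 kcal/mol; where no class is known, add 18.1 kcal/mol to the electronic reaction energy and keep a margin of 2.0 kcal/mol. That count is mostly of cycloadditions, though, and a whole class of any kind can lie outside its margin, often at about 15 kcal/mol. Set apart as this class, 61 counted steps show a median correction of +17.4 kcal/mol, with +16.4 kcal/mol to +18.3 kcal/mol for four in five; the step told here stands at the upper end of that range. On a further step of the class the estimate of the reaction energy in free energy is its electronic reaction energy plus 17.4 kcal/mol, give or take 1.0 kcal/mol, that range's farthest reach from its median; both margins are on the correction between the two kinds of energy, neither on the level's own error. For this step the count of molecules alone leads to -37.0 kcal/mol, the calculation to -36.8 kcal/mol: a gap of 0.2 kcal/mol, inside the count's margin of 2.0 kcal/mol. The class's rule yields -55.1 kcal/mol plus 17.4 kcal/mol, that is -37.7 kcal/mol, and leaves 0.9 kcal/mol to the computed -36.8 kcal/mol: inside the class's margin of 1.0 kcal/mol; of the two the rule by the count of molecules lands nearer.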